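`CS(=O)(=O)[C:9]([CH:7]=[CH2:8])=[CH2:4].O=C1NC(=O)[CH:2]=[CH:3]1`

The bonds that have to be made are C8-C3 and C4-C2, in the step `CS(=O)(=O)[C:9]([CH:7]=[CH2:8])=[CH2:4].O=C1NC(=O)[CH:2]=[CH:3]1>>CS(=O)(=O)[C:9]1=[CH:7][CH2:8][C@H:3]2C(=O)NC(=O)[C@H:2]2[CH2:4]1`. Every pair of atoms bonded in the reactants stays bonded. In the same step, C8-C7, C9-C4 and C3-C2 each drops to a single bond, and C7-C9 rises to a double bond. As drawn, from left to right, this step is a Diels-Alder reaction. As drawn, C9, C7, C8, C3, C2 and C4 end up in a new ring of six atoms, joined along C3-C2 to the ring that holds the two carbonyl groups, and the methylsulfonyl group stays on C9. The saddle point under discussion is the endo one.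

How high is the barrier of this saddle point? Which kind of energy is being quoted, and from which starting point is the climb counted? These questions are separate, and each has to be put to the calculation on its own terms.

The setting, unless another is named: electronic energy, ωB97M-V/def2-TZVP//B3LYP-D3(BJ)/def2-SVP, the gas phase; a barrier is measured from the separated molecules. On that footing, the calculation arrives at a barrier above the separated molecules, in electronic energy at ωB97M-V/def2-TZVP//B3LYP-D3(BJ)/def2-SVP in the gas phase that comes to 11.5 kcal/mol.

Zero-point energy is the vibrational energy that a molecule keeps even in its lowest vibrational state. With this term included, the saddle point has a barrier above the separated molecules, in electronic energy with zero-point energy at ωB97M-V/def2-TZVP//B3LYP-D3(BJ)/def2-SVP in the gas phase that comes to 13.2 kcal/mol. The next kind of energy gives a barrier above the separated molecules, in enthalpy at ωB97M-V/def2-TZVP//B3LYP-D3(BJ)/def2-SVP in the gas phase that comes to 12.4 kcal/mol. The harmonic treatment then yields a barrier above the separated molecules, in free energy (harmonic, 1 atm) at ωB97M-V/def2-TZVP//B3LYP-D3(BJ)/def2-SVP in the gas phase that comes to 27.0 kcal/mol. Treating the low modes separately gives a barrier above the separated molecules, in free energy (low modes after Grimme, 1 atm) at ωB97M-V/def2-TZVP//B3LYP-D3(BJ)/def2-SVP in the gas phase that comes to 27.4 kcal/mol. A change of standard state leads to a barrier above the separated molecules, in free energy (low modes after Grimme, 1 M) at ωB97M-V/def2-TZVP//B3LYP-D3(BJ)/def2-SVP in the gas phase that comes to 25.5 kcal/mol.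

Every barrier so far starts from the molecules at infinite separation. What happens when the count begins where the two partners have already met? The electronic energy then gives a barrier above the complex of the two partners, in electronic energy at ωB97M-V/def2-TZVP//B3LYP-D3(BJ)/def2-SVP in the gas phase that comes to 19.4 kcal/mol. Counted from the complex of the two partners the barrier in electronic energy at B3LYP-D3(BJ)/def2-SVP in the gas phase is 12.0 kcal/mol higher than counted from the separated molecules. One caution: in a basis of this size each partner borrows the other's basis functions once the two are close, which lowers the complex and the transition state by a few kcal/mol against the separated molecules (basis-set superposition).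

The step has a reaction energy of -39.8 kcal/mol between the minima at the two ends of the path, in electronic energy at B3LYP-D3(BJ)/def2-SVP in the gas phase. The path has a reaction energy of -44.5 kcal/mol between the minima at the two ends of the path, in electronic energy at ωB97M-V/def2-TZVP//B3LYP-D3(BJ)/def2-SVP in the gas phase.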